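`FC(F)(F)c1cccc([N:5]=[N+:1]=[N-:8])c1.C[C:6]#[C:4]Br`

A benzene ring carrying a trifluoromethyl group sits on N5 of the azide, and a methyl group and a bromine atom sit on the two ends of the alkyne, as the labelled reaction shows: `FC(F)(F)c1cccc([N:5]=[N+:1]=[N-:8])c1.C[C:6]#[C:4]Br>>C[c:6]1[n:5](-c2cccc(C(F)(F)F)c2)[n:1][n:8][c:4]1Br`. As drawn, from left to right, this step is a 1,3-dipolar cycloaddition of an azide to an alkyne.

The azide is a chain of three nitrogens. N5 carries the benzene ring, N1 stands in the middle with a positive formal charge, and N8 at the free end has a negative formal charge. Double bonds are drawn from N5 to N1 and from N1 to N8. The trifluoromethyl group stands on the ring carbon meta to the one that bears N5, two ring bonds away from it, and its own bonds stay as drawn.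

The alkyne is a chain of three carbons. C6 carries the methyl group, C4 carries the bromine, and neither bears a hydrogen. The triple bond runs between C6 and C4.

Two bonds form in this step. N5-C6 forms, joining the nitrogen with the benzene ring to the carbon with the methyl group. N8-C4 forms, joining the free end of the azide to the carbon with the bromine. Of the two possible pairings of azide ends with alkyne ends, the drawn product has this one. No atom leaves.

The product has a new five-membered ring of three nitrogens and two carbons, drawn without formal charges. C6-C4, the triple bond of the alkyne, becomes a ring bond. In the ring, N5 bears the benzene ring, C6 the methyl group and C4 the bromine, while N1 and N8 carry no substituent.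

Both barriers are electronic energies in the gas phase, counted from the separated molecules, on geometries from B3LYP-D3(BJ)/def2-SVP. From B3LYP/def2-SVP to B3LYP-D3(BJ)/def2-SVP this step's barrier goes from 22.9 kcal/mol to 15.8 kcal/mol: by -7.1 kcal/mol. For that change the class's median is -6.6 kcal/mol over 125 steps computed alike; eight of ten lie between -8.0 kcal/mol and -5.2 kcal/mol; this step lies inside that span. A next step of this class computed alike: its barrier at B3LYP/def2-SVP plus the class's median, give or take 1.4 kcal/mol, is what to expect at B3LYP-D3(BJ)/def2-SVP: it held in eight of ten or more of these steps. For this step too the sum came within the allowance: 16.3 kcal/mol, 0.5 kcal/mol from its barrier at B3LYP-D3(BJ)/def2-SVP.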